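Which bonds have to be made and broken, and between which named atoms, in this reaction: `C[Se:8]C.C[C:9](=[O:7])[O:1][OH:4]>>C[Se:8](C)=[O:4].C[C:9]([OH:7])=[O:1]`?

As drawn, from left to right, this step is an oxidation of a selenide to the selenoxide by a peracid.

On the left you have the selenide `C[Se:8]C` and the peracid `C[C:9](=[O:7])[O:1][OH:4]`; on the right you have the selenoxide `C[Se:8](C)=[O:4]` and the carboxylic acid `C[C:9](=[O:1])[OH:7]`. Two bonds are new on the product side: Se8-O4 and H4-O7. Two are gone: O4-H4 and O4-O1. Where does that leave O4? On the product side it is bonded to Se8 alone, by a drawn double bond. What about C9? O1-C9 rises to a double bond, and C9-O7 drops to a single bond. What sits at the reacting atoms? You find two methyl groups at Se8 and one methyl group at C9. Are any formal charges drawn? None, on any atom of either side.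

Energies, geometries and harmonic frequencies alike come from B3LYP-D3(BJ)/def2-SVP, gas phase; throughout this class two molecules become two others; each reaction energy is the difference between the separate, relaxed molecules of the two sides: what the product side has, less what the reactant side has. The correction of this step is -0.5 kcal/mol: its reaction energy is -23.3 kcal/mol in electronic energy and -23.8 kcal/mol with zero-point energy. The correction is a change in zero-point energy, the energy that every vibration keeps even at absolute zero: the product side's less the reactant side's. Taking every class together, over 2,071 computed steps in which two molecules become two others, none larger than 23 non-hydrogen atoms, the median of the corrections is +1.2 kcal/mol and four in five fall between -0.2 kcal/mol and +1.8 kcal/mol; where no class is known, add 1.2 kcal/mol to the electronic reaction energy and keep a margin of 1.4 kcal/mol. A step run backwards has the opposite correction, though, so that estimate holds only for steps like those counted. For the 36 steps counted in this class alone the correction has a median of -0.3 kcal/mol and spans -0.5 kcal/mol to -0.1 kcal/mol in four cases of five; this step's own correction lies at the lower end of that range. Knowing the class sharpens the estimate: take 0.3 kcal/mol off the electronic reaction energy of a further step to reach the one with zero-point energy, margin 0.2 kcal/mol (how far that range reaches from its median); the two margins come from how far the corrections scatter; the error of the level itself is in neither. On this step the coarser rule gives -22.1 kcal/mol against -23.8 kcal/mol computed: 1.7 kcal/mol apart, outside the coarser rule's margin of 1.4 kcal/mol. With the class's median instead, -23.3 kcal/mol less 0.3 kcal/mol makes -23.6 kcal/mol, 0.2 kcal/mol away from the computed -23.8 kcal/mol, inside the class's margin of 0.2 kcal/mol; of the two the class's rule lands nearer.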